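Question: which bonds have to be made and broken in `C[C:8](=[NH:4])[O:2][CH2:7]/[CH:1]=[CH:5]/c1ccc(Cl)cc1>>C[C:8]([NH:4][C@@H:5](c1ccc(Cl)cc1)[CH:1]=[CH2:7])=[O:2]`, and what barrier does the calculation give this step? N4-C5 has to be made and O2-C7 has to be broken. As drawn, from left to right, this step is a [3,3]-sigmatropic rearrangement of an allylic imidate to an amide (the Overman type). The reactant `C[C:8](=[NH:4])[O:2][CH2:7]/[CH:1]=[CH:5]/c1ccc(Cl)cc1` is an imidate: C8 carries a methyl group, a double bond to N4, which bears one hydrogen, and a single bond to O2. O2 links C8 to the methylene carbon C7, and C7 is joined to C1. C1 and C5 share a double bond, drawn trans, and C5 carries a para-chlorophenyl group. In the product `[CH2:7]=[CH:1][C@@H:5]([NH:4][C:8](C)=[O:2])c1ccc(Cl)cc1`, an amide, C5 is a stereocentre carrying one hydrogen, the para-chlorophenyl group, C1 and N4, and C7 is the methylene end of a terminal vinyl group. C8-O2 rises to a double bond and N4-C8 drops to a single bond. C7-C1 rises to a double bond and C1-C5 drops to a single bond. At the saddle point the reacting atoms form a chair ring of six atoms. One level serves throughout, B3LYP-D3(BJ)/def2-SVP, and the energies are electronic; no structure was relaxed in a solvent model: each such model acts on the gas-phase geometries as they are; each barrier stands above the reactant at its lowest located minimum. In the gas phase this step's barrier is 37.1 kcal/mol; in a conductor-like polarizable continuum model of acetonitrile it is 34.6 kcal/mol; the shift with the change of medium is -2.5 kcal/mol. With 395 steps of this class counted, a median shift of -1.9 kcal/mol is found, and a span of -3.3 kcal/mol to -0.4 kcal/mol for eight of ten; this step, itself counted, lies within that span. For a further step that belongs to this class, its barrier in the gas phase less 1.9 kcal/mol stands for the one in the conductor-like model of acetonitrile, plus or minus 1.5 kcal/mol (so far does the span reach from its median); that margin is on the change of medium alone; more than half of the median shift is margin here (1.5 kcal/mol of 1.9 kcal/mol): the direction carries to a further step, the size much less so. For the step at hand, 37.1 kcal/mol less 1.9 kcal/mol gives 35.2 kcal/mol, and the calculation in the conductor-like model of acetonitrile has 34.6 kcal/mol; the gap, 0.6 kcal/mol, lies inside the margin; without the 1.9 kcal/mol of the rule the gap is 2.5 kcal/mol.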